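Start with the drawing and the groups on the reacting atoms: `C1COC([C:3]#[N+:4][S-:7])O1.COC(=O)[C:6]#[C:5]C(F)(F)F>>COC(=O)[c:6]1[c:3](C2OCCO2)[n:4][s:7][c:5]1C(F)(F)F`. The left partner is a nitrile sulfide, a chain of C3, N4 and S7, with C3 triply bonded to N4, a formal plus charge on N4 and a formal minus charge on S7. N4 and S7 carry nothing else. C3 is the one atom of the chain with a substituent, attached through a carbon that bears a hydrogen and two oxygens. That substituent is a five-membered ring of three carbons and two oxygens.

The right partner is an alkyne with two different ends. C6 carries the methyl ester group, attached through the carbonyl carbon. C5 carries the trifluoromethyl group. Neither C5 nor C6 has a hydrogen.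

What has to happen can be read from the product. Its new ring holds five atoms: three carbons, a nitrogen and a sulfur. Walk round it: C3 to N4, N4 to S7, S7 to C5, C5 to C6, and C6 back to C3. The chain of the left partner stays connected, and so does the alkyne pair, so this is a cycloaddition of the chain across the alkyne. Two of the links are new: C3-C6 forms and S7-C5 forms, both in the same step. The orientation is fixed by those two bonds: the ester carbon C6 is joined to C3, and the trifluoromethyl carbon C5 is joined to the sulfur S7. In the product the ester group therefore stands on the ring carbon between the other two substituted carbons. All three substituents come through unchanged as drawn.

Each number in a solvent rests on single points at the gas-phase geometries, in electronic energy at B3LYP-D3(BJ)/def2-SVP, and is set against the gas phase; the barrier is counted from the complex of the two partners; up to 0.5 kcal/mol counts as about the same. For this saddle point the calculation finds a barrier of 6.7 kcal/mol in the gas phase. With the conductor-like model, acetonitrile raises the barrier by 0.6 kcal/mol; toluene raises it by 0.2 kcal/mol: the second counts as about the same as in the gas phase. With SMD, acetonitrile raises the barrier by 0.9 kcal/mol; toluene raises it by 0.8 kcal/mol. The two continuum models part most for toluene: SMD gives a barrier 0.6 kcal/mol higher than the conductor-like model. Charges are IAO charges. The labelled atoms are C3, N4 and S7 of the nitrile sulfide and C5 and C6 of the alkyne: C3-C6 and S7-C5 form, while C3-N4 and C6-C5, drawn as triple bonds in the reactants, end up as bonds of the new ring. Signs aside, the labelled atoms bear 0.19 e more charge at the transition state than at the reactant end of the path. Take 100 steps computed alike whose labelled atoms bear over 0.10 e more charge, signs aside, at the transition state: acetonitrile in the conductor-like model lowers the barrier in 64 of them, leaves it about the same in 21 and raises it in 15; this step is among the 15 with the higher barrier; in SMD acetonitrile raises this step's barrier.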